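Question: for the rearrangement `CC(C)(C)O[C:7]([S:9][CH2:5][CH:2]=[CH2:6])=[CH2:4]>>CC(C)(C)O[C:7](=[S:9])[CH2:4][CH2:6][CH:2]=[CH2:5]`, which numbers can all be quoted as the barrier of its one saddle point, and from where is each counted?

Answer. The reacting atoms C4, C7, S9, C5, C2 and C6 form a ring of six atoms at the transition state, and its shape is a chair. In the reactant `[CH2:6]=[CH:2][CH2:5][S:9][C:7](=[CH2:4])OC(C)(C)C` the sulfur S9 links the allyl group to C7, which also carries the tert-butoxy group and the methylene end C4. C4-C6 forms and S9-C5 breaks. C7-S9 rises to a double bond and C4-C7 drops to a single bond. In the allyl part C5-C2 rises to a double bond and C2-C6 drops to a single bond. The result is `C=CCCC(=S)OC(C)(C)C`. How high is the saddle point, and how does the figure depend on the kind of energy and on the starting point of the count?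

A convention comes before any figure: energies are given in electronic energy at ωB97M-V/def2-TZVP//B3LYP-D3(BJ)/def2-SVP in the gas phase, unless something else is named, and a barrier is counted from the reactant at its lowest located minimum. For this step the calculation finds a barrier in electronic energy above the reactant at its lowest located minimum at ωB97M-V/def2-TZVP//B3LYP-D3(BJ)/def2-SVP in the gas phase that comes to 23.0 kcal/mol.

Now the kind of energy, one correction at a time. With the vibrations included at their ground level, going from electronic energy to electronic energy with zero-point energy at B3LYP-D3(BJ)/def2-SVP in the gas phase moves the barrier, counted from the reactant at its lowest located minimum, by 0.2 kcal/mol, which counts as about the same. The result is a barrier in electronic energy with zero-point energy above the reactant at its lowest located minimum at ωB97M-V/def2-TZVP//B3LYP-D3(BJ)/def2-SVP in the gas phase that comes to 22.8 kcal/mol. The enthalpy of activation is the difference in heat content between the saddle point and the reactant, thermal energy of motion included. Computed for this rearrangement is a barrier in enthalpy above the reactant at its lowest located minimum at ωB97M-V/def2-TZVP//B3LYP-D3(BJ)/def2-SVP in the gas phase that comes to 22.2 kcal/mol. Next in line stands a barrier in free energy (harmonic, 1 atm) above the reactant at its lowest located minimum at ωB97M-V/def2-TZVP//B3LYP-D3(BJ)/def2-SVP in the gas phase that comes to 24.2 kcal/mol. As for the correction itself, going from electronic energy to free energy (harmonic, 1 atm) at B3LYP-D3(BJ)/def2-SVP in the gas phase raises the barrier, counted from the reactant at its lowest located minimum, by 1.1 kcal/mol. With the other treatment of the low modes the step has a barrier in free energy (low modes after Grimme, 1 atm) above the reactant at its lowest located minimum at ωB97M-V/def2-TZVP//B3LYP-D3(BJ)/def2-SVP in the gas phase that comes to 23.6 kcal/mol. What does the standard state do? For the harmonic treatment the answer is a barrier in free energy (harmonic, 1 M) above the reactant at its lowest located minimum at ωB97M-V/def2-TZVP//B3LYP-D3(BJ)/def2-SVP in the gas phase that comes to 24.2 kcal/mol, and beside it stands a barrier in free energy (low modes after Grimme, 1 M) above the reactant at its lowest located minimum at ωB97M-V/def2-TZVP//B3LYP-D3(BJ)/def2-SVP in the gas phase that comes to 23.6 kcal/mol.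

Finally the starting point. One molecule rearranges, so there is no pair of partners to bring together. Followed back from the saddle point, the path ends in a minimum. This rearrangement then has a barrier in electronic energy above the minimum at the reactant end of the path at ωB97M-V/def2-TZVP//B3LYP-D3(BJ)/def2-SVP in the gas phase that comes to 23.0 kcal/mol.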